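`CC[N:4]=[N+:3]=[N-:6].COCC[C:5]#[CH:9]>>CC[n:4]1[n:3][n:6][c:5](CCOC)[cH:9]1`

`CC[N:4]=[N+:3]=[N-:6].FC(F)(F)OC[C:5]#[CH:9]>>CC[n:4]1[n:3][n:6][c:5](COC(F)(F)F)[cH:9]1`

One class holds both reactions shown: taken from left to right as drawn, either one is a 1,3-dipolar cycloaddition of an azide to an alkyne.

Both reactions start from the same ethyl azide, with its nitrogen chain N4, N3, N6, and in both the partner is a terminal alkyne: C9 is the end carbon carrying the hydrogen, and C5 is the inner carbon carrying a methylene. On the left-hand side of each reaction stand these two separate molecules. On the right-hand side stands one molecule, a triazole, whose ring of five atoms runs N4, N3, N6, C5, C9, with the ethyl group on N4 and the hydrogen on C9. The right-hand side has two bonds that the left-hand side lacks: N4-C9 and N6-C5. No atom leaves. C5 and C9 are still bonded on the right-hand side, as ring neighbours, and the triple bond between them is gone. The one group that is changed hangs on the methylene: a methoxymethyl group in the methoxymethyl member, a trifluoromethoxy group in the trifluoromethoxy member. On each side of both reactions that methylene is bonded to C5, an atom whose bonds change. The changed group stands one carbon away from C5, on the methylene.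

The level B3LYP-D3(BJ)/def2-SVP and electronic energy are common to the four reaction energies; both reaction energies are defined alike: the difference between the separate, relaxed molecules of the two sides, with the left-hand side subtracted; the four numbers rest on the structures optimised in the gas phase; two reaction energies within 1.0 kcal/mol of each other are too close to call; otherwise the more negative one is named as the lower.

Taken in the gas phase, the reaction energy is -76.6 kcal/mol in the methoxymethyl member's case and -78.8 kcal/mol in the trifluoromethoxy member's, so that the trifluoromethoxy member lies 2.2 kcal/mol lower.

The methoxymethyl member's reaction energy in a conductor-like polarizable continuum model of acetonitrile amounts to -78.0 kcal/mol, the trifluoromethoxy member's to -79.8 kcal/mol, so that the trifluoromethoxy member lies 1.8 kcal/mol lower.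

Subtracting the methoxymethyl member's reaction energy from the trifluoromethoxy member's gives the energy of a formal exchange: the trifluoromethoxy member's reaction forwards, the methoxymethyl member's backwards.

On going from the gas phase to the conductor-like model of acetonitrile the reaction energy of the methoxymethyl member shifts by -1.4 kcal/mol, the one of the trifluoromethoxy member by -1.0 kcal/mol: the difference goes from -2.2 kcal/mol to -1.8 kcal/mol, a change of 0.4 kcal/mol.

From 327 reactions of this class 420 pairs were formed and counted: signs aside, the median is 1.2 kcal/mol for a reaction energy's shift and 0.4 kcal/mol for a difference's change, and 1.0 kcal/mol bounds the change in eight pairs out of ten; for the 264 pairs that can be ranked in the gas phase, the ranking in the conductor-like model of acetonitrile is the same in 215, reversed in 1 and too close to call in 48; this pair was itself counted.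

Given a further pair from this class, estimate the difference in the conductor-like model of acetonitrile by the one in the gas phase; eight times out of ten the two lie within 1.0 kcal/mol; of the 264 ranked pairs the ranking survives in 215; single reaction energies are shifted at least twice as much, 1.2 kcal/mol against 0.4 kcal/mol in the median; the accuracy of the continuum model is not what these counts test.

Held against that rule, this pair's difference changes by 0.4 kcal/mol, within the rule's 1.0 kcal/mol; in the gas phase as in the conductor-like model of acetonitrile, the lower reaction energy belongs to the trifluoromethoxy member.

How often such an estimate holds was counted on some computed cases of the class; for further cases it may hold less often.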